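Question: which bonds change in the step `[BH3-:9][NH3+:4].COC[C:5](c1ccc(Br)cc1)=[O:1]>>[BH2:9][NH2:4].COC[C@H:5](c1ccc(Br)cc1)[OH:1]`, and how high is its barrier? As drawn, from left to right, this step is a transfer of two hydrogens from an amine borane to a carbonyl group.

Two bonds have to be made, H4-O1 and H9-C5, and two have to be broken, H4-N4 and B9-H9. The hydrogen H9 starts on boron and ends on carbon, while H4 starts on nitrogen and ends on oxygen. C5-O1 drops to a single bond. B9-N4 is drawn as a single bond on both sides of the arrow.

The amine borane is a single boron atom, B9, joined to a single nitrogen atom, N4. B9 bears three hydrogens, one of them H9, and a formal negative charge. N4 bears three hydrogens, one of them H4, and a formal positive charge. The other partner is a ketone. Its carbonyl carbon C5 is doubly bonded to O1 and bears two further groups: a methoxymethyl group and a benzene ring. That ring has six carbons, with a bromine para to the carbon attached to the carbonyl group. Neither the bromine nor the ether oxygen has a bond on the list of changes.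

What is new in the products is the pair of hydrogens on the former carbonyl group: C5 bears the former H9, and O1 is now a hydroxyl oxygen bearing the former H4. C5 has become a stereocentre, drawn as one enantiomer. B9 and N4 each keep two hydrogens and carry no formal charge.

The geometries come from B3LYP-D3(BJ)/def2-SVP; the barriers, electronic energies in the gas phase, count from the complex of the two partners. From the separated molecules this step's barrier at B3LYP-D3(BJ)/def2-SVP reads 1.6 kcal/mol; they first bind to a complex 13.3 kcal/mol below them, and from that complex the barriers here are counted. Keep basis-set superposition in mind: with a double-zeta basis, partners that sit close use each other's basis functions, so the complex and the saddle point both come out a few kcal/mol too low relative to the separated molecules. This step's barrier is 14.9 kcal/mol at B3LYP-D3(BJ)/def2-SVP and 16.9 kcal/mol at ωB97M-V/def2-TZVP: it moves by +2.0 kcal/mol. In its class, 155 steps computed alike, the same change comes to +3.4 kcal/mol in the median and to between +2.4 kcal/mol and +4.3 kcal/mol in eight of ten: this step lies under the lower end of that span. Add the class's median to a barrier at B3LYP-D3(BJ)/def2-SVP: in eight of ten or more of these steps the sum lay within 1.0 kcal/mol of the barrier at ωB97M-V/def2-TZVP; on a next step of the class allow for as much. This step's own sum, 18.3 kcal/mol, misses its barrier at ωB97M-V/def2-TZVP by 1.4 kcal/mol: more than the allowance; taken as it is, the barrier at B3LYP-D3(BJ)/def2-SVP misses that at ωB97M-V/def2-TZVP by 2.0 kcal/mol; this step is itself among the 155 steps counted.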